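Two drawings lie on my page. `C/[CH:14]=[CH:11]/[C:7](N)=[CH2:13].C#[CH:8]>>C#[C:8][CH:14](C)/[CH:11]=[C:7](/N)[CH3:13]` is the first reaction; `C[CH:12]=[O:6].C#[C:10][N:1](C)C>>C#[C:10][O:6][CH:12](C)[N:1](C)C` is the second reaction. I take them in that order and finish each one before I touch the other.

The first reaction, then. What goes in? One molecule is an open carbon chain with two double bonds separated by one single bond: a diene. I walk along it atom by atom. C13 is a methylene end. It is double-bonded to C7. C7 bears an amino group and is joined by a single bond to C11. C11 carries one hydrogen and is double-bonded to C14. C14 carries one hydrogen and a methyl group. That settles the chain. The other molecule is acetylene, the bare triple bond, and its carbon C8 carries H8.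

Now I read the product from the same atoms. C8 sits on C14. The former H8 sits on C13, and C13 is now a methyl group with three hydrogens. I can write the list. C14-C8 forms. C13-H8 forms. C8-H8 breaks. That makes two bonds formed and one broken.

Next come the double bonds of the chain. C14-C11 drops to a single bond. C13-C7 drops to a single bond. C7-C11 rises to a double bond. The two double bonds of the diene have gone, and one double bond stands in the middle of the old chain, between C11 and C7. The amino group has stayed on C7. C14 now has four single bonds: to C8, to C11, to its methyl group and to its hydrogen. The triple bond of acetylene is still there, and it now hangs on the chain as a branch. What is new at the end is a carbon-carbon bond between the chain and the alkyne, and a methyl group where the methylene end stood.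

I close the loop through H8, C13, C7, C11, C14 and C8: at the transition state the reacting atoms form a ring of six atoms.

Each barrier is counted from the separated molecules; all stand at ωB97M-V/def2-TZVP on geometries from B3LYP-D3(BJ)/def2-SVP in the gas phase. Zero-point and thermal terms come from a frequency calculation at B3LYP-D3(BJ)/def2-SVP, at 298.15 K. The barrier of the first reaction, kind by kind, in kcal/mol: 41.1 (electronic energy), 40.9 (with zero-point energy), 39.8 (enthalpy), 51.3 (free energy, harmonic, 1 atm), 49.5 (free energy, low modes after Grimme, 1 M).

Now the second drawing. Acetaldehyde goes in, with C12 double-bonded to O6. C12 also carries a methyl group and one hydrogen. Beside it stands an alkyne with a dimethylamino group. N1 bears two methyl groups and sits on C10, and C10 is triply bonded to the end carbon of the alkyne.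

I follow N1 into the product. It sits on C12 now. O6 sits on C10. The list is short. N1-C12 forms. C10-O6 forms. N1-C10 breaks. C12-O6 drops to a single bond. Again I count two bonds formed and one broken.

What stands at the end that was missing at the start? A carbon with both an oxygen and a nitrogen on it: C12 has four single bonds, to O6, to N1, to its methyl group and to its hydrogen. The alkyne now bears oxygen where it bore nitrogen. The triple bond itself is untouched. Both methyl groups stay on N1.

The loop here runs through N1, C10, O6 and C12: at the transition state the reacting atoms form a ring of four atoms.

For the second reaction, in kcal/mol: 40.4 in electronic energy, 43.1 with zero-point energy, 41.7 as an enthalpy, 56.5 as a free energy (harmonic, 1 atm), 54.8 as a free energy (low modes after Grimme, 1 M). Moving the standard state from 1 atm to 1 M lowers both free-energy barriers by 1.9 kcal/mol at 298.15 K (RT ln 24.46): in each reaction two molecules become one saddle point. What is left of the last step once the standard state is set aside, +0.1 in the first reaction and +0.2 kcal/mol in the second, is the low modes' treatment after Grimme.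

I lay the two drawings side by side. Each holds a carbon-carbon triple bond, and each product keeps one. Each holds an amino nitrogen. In each, two bonds form and one breaks. There the likeness ends for me. The ring of reacting atoms counts six atoms in the first reaction and four in the second. The nitrogen of the diene keeps its carbon, while the nitrogen of the alkyne changes carbon. The molecules differ throughout: a diene and bare acetylene on one side of the page, an aldehyde and an amino alkyne on the other. Counting the atoms at the changing bonds of both drawings, I note that one or more of the bonds that form or break in the first reaction end at a hydrogen atom, in the second reaction none does; both start from two molecules and end as one; the two are paired because their electronic barriers lie within 5.0 kcal/mol, their heavy atoms within three, they share no molecule and are not of one class. In electronic energy the two barriers lie within 1.0 kcal/mol of each other; in free energy (low modes after Grimme, 1 M) the second reaction's is the higher by 5.3 kcal/mol. Zero-point energy gives -2.9, the step to enthalpy +0.3, the step to free energy -3.3 and the last step -0.1 kcal/mol to the first reaction's barrier less the second's: in sum -6.0 kcal/mol, from +0.7 kcal/mol in electronic energy to -5.3 kcal/mol in free energy (low modes after Grimme, 1 M); a plus raises the first reaction's barrier against the second's. Of the four steps the step to free energy moves the gap most; among pairs of this kind (a hydrogen at the changing bonds in one reaction alone; both from two molecules to one) chosen as this one is, computed alike, in which one step leads at all, it is that step in 42 of every 100. From enthalpy to free energy (harmonic, 1 atm) the second reaction's barrier shifts by +14.8 and the first reaction's by +11.5 kcal/mol; 3.3 kcal/mol lies between the two steps, and the higher one is the second reaction's. Of the first reaction's step of +11.5 kcal/mol from enthalpy to free energy (harmonic, 1 atm), translation gives +10.4, rotation +2.7, the vibrations -1.6 kcal/mol. The second reaction's step from enthalpy to free energy (harmonic, 1 atm), +14.8 kcal/mol, by its parts: +10.6 from translation, +5.7 from rotation, -1.5 kcal/mol from vibrations. Of the two parts of this step, only in the motion of whole molecules (translation and rotation) do the two reactions differ by more than 0.5 kcal/mol: by 3.2 kcal/mol; not in the vibrations; the larger of the two differences comes from the motion of whole molecules in 82 of 100 pairs of this kind in which this step leads. The zero-point step is the lower where a hydrogen is among the atoms whose bonds form or break, as in 67 of 100 pairs of this kind; here every pair of the kind is counted, whichever step leads, and only the two zero-point steps are compared.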